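In `C[c:9]1[n:8][cH:3][cH:10][n:5][n:6]1.COC[C:1](C)=[CH2:4]>>COC[C@:1]1(C)[C@@:9]2(C)[N:8]=[CH:3][C@H:10]([N:5]=[N:6]2)[CH2:4]1`, a methyl group sits on C9 of the ring and a hydrogen on C10, while C1 of the alkene carries a methyl group and a methoxymethyl group and C4 is a terminal methylene. The step drawn here, read from left to right, is a Diels-Alder reaction of an azine with an alkene or allene. The azine partner, `C[c:9]1[n:8][cH:3][cH:10][n:5][n:6]1`, is a triazine: a six-membered ring of three nitrogen and three carbon atoms, in which N5 and N6 are neighbours. The alkene partner, `[CH2:4]=[C:1](C)COC`, is an open-chain ether whose double bond is C1-C4. The two molecules end as one, the bicyclic compound `COC[C@@:1]1(C)[CH2:4][C@@H:10]2[CH:3]=[N:8][C@@:9]1(C)[N:6]=[N:5]2`. Two bonds form, C9-C1 and C10-C4, and no atom leaves. The new bond C9-C1 links two carbons that each bear a methyl group, and the new bond C10-C4 links the ring carbon bearing hydrogen to the methylene end. C1-C4 drops to a single bond. In the former ring, C9-N6, C9-N8, N5-C10 and C3-C10 each drop to a single bond, while N5-N6 and N8-C3 each rise to a double bond. C9 and C10 are now bridgeheads, joined by three bridges of two atoms each: N8 and C3, N6 and N5, C1 and C4. The product is drawn with a defined configuration at C1, C9 and C10. The class is one in which two molecules become one; both reaction energies are taken between the separate, relaxed molecules of the two sides, the reactant side's energy being taken off the product side's; the geometries, the harmonic frequencies and the energies all come from one level, B3LYP-D3(BJ)/def2-SVP in the gas phase; each species counts as an ideal gas at 1 atm, 298.15 K. In electronic energy the reaction energy is -12.7 kcal/mol, in free energy 6.9 kcal/mol: this step's correction comes to +19.6 kcal/mol. Two molecules end as one, so free motion has turned into vibration: the entropy term alone comes to +16.7 kcal/mol; zero-point energy and thermal enthalpy make up the other +2.9 kcal/mol of the correction. Whatever the class, over 22,021 computed steps in which two molecules become one, the largest with 28 non-hydrogen atoms, the median of the corrections is +18.1 kcal/mol and four in five fall between +16.1 kcal/mol and +19.7 kcal/mol; where no class is known, add 18.1 kcal/mol to the electronic reaction energy and keep a margin of 2.0 kcal/mol. That margin comes from the classes counted, most of them cycloadditions, and does not hold for every class: many steps that join two molecules add only about 15 kcal/mol. In this class by itself 586 steps are counted: a median correction of +18.7 kcal/mol, with four in five from +17.4 kcal/mol to +20.2 kcal/mol; this step's own correction lies inside that range. Knowing the class sharpens the estimate: add 18.7 kcal/mol to the electronic reaction energy of a further step to reach the one in free energy, margin 1.5 kcal/mol, that range's farthest reach from its median; the margins told here describe the correction's spread, not the reaction energy's accuracy. This step by the coarser rule: 5.4 kcal/mol, against 6.9 kcal/mol from the calculation, a gap of 1.5 kcal/mol, inside that rule's margin of 2.0 kcal/mol. The class's rule, worked likewise: -12.7 kcal/mol plus 18.7 kcal/mol gives 6.0 kcal/mol, 0.9 kcal/mol from the computed 6.9 kcal/mol, inside the class's margin of 1.5 kcal/mol; on this step the class's rule is the closer of the two.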